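Take a look at two ethers with me: `[CH2:1]=[CH:9][C@H:7](Cl)[O:4][C:5](=[CH2:6])C`, the chloro member, and `[CH2:1]=[CH:9][C@H:7](CC)[O:4][C:5](=[CH2:6])C`, the ethyl member. What sits where? O4 joins C5, which carries a methyl group and the methylene end C6, to C7, which carries C9 and its methylene end C1. The one difference is the group on C7: chlorine in one member, ethyl in the other. What has to happen? C6-C1 forms and O4-C7 breaks, while C5-O4 rises to a double bond and C7-C9 rises to a double bond. C6-C5 and C9-C1 each drop to a single bond. Both transition states are boats, with the reacting atoms in a ring of six atoms. You can see that the varied group stands on an atom that loses a bond.

What would you make of that from the structures alone? The forecaster reasoned that C7 would take on positive character as O4-C7 breaks. It thought that an ethyl group would help through ordinary alkyl donation. The forecaster reasoned that an oxygen lone pair would feed into the antibonding orbital of the carbon-chlorine bond and, mistakenly, that this would loosen O4-C7 in the reactant, when such donation in fact tightens O4-C7 and loosens the carbon-chlorine bond. It reasoned that chlorine lone pairs would donate into the emptying orbital on C7 at the transition state. It argued that this donation would outweigh the inductive pull of chlorine. The forecaster concluded that the chloro member would have the lower barrier, and it guessed a figure for the gap.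

Unless something else is named, an energy here is an electronic energy at ωB97M-V/def2-TZVP on geometries from B3LYP-D3(BJ)/def2-SVP in the gas phase, and a barrier is counted from the reactant at its lowest located minimum. The blind forecast that the chloro member would have the lower barrier does not hold: the barrier in electronic energy above the reactant at its lowest located minimum at ωB97M-V/def2-TZVP//B3LYP-D3(BJ)/def2-SVP in the gas phase for the chloro member, 38.2 kcal/mol, is higher than that for the ethyl member, 34.4 kcal/mol. Concerning the gap, the blind forecast of 2.0 kcal/mol for the gap by which the chloro member would lie below the other, both barriers taken in electronic energy above the reactant at its lowest located minimum at ωB97M-V/def2-TZVP//B3LYP-D3(BJ)/def2-SVP in the gas phase, came out 5.8 kcal/mol too large.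

What does the change on C7 do to the barrier, then? The barrier in electronic energy above the reactant at its lowest located minimum at ωB97M-V/def2-TZVP//B3LYP-D3(BJ)/def2-SVP in the gas phase of the chloro member lies 3.8 kcal/mol above that of the ethyl member.

Now step inside each transition state. Bond orders are Wiberg bond orders in the IAO basis, at B3LYP-D3(BJ)/def2-SVP. Begin at the atom that carries the group, with O4-C7, and then set C6-C1 beside it. At the transition state of the ethyl member, O4-C7 is further along than C6-C1, and at the transition state of the chloro member, C6-C1 is less advanced than O4-C7.

How do the two members compare in their bond changes? The two members are about the same in the mean share of their change in bond order that the two forming and breaking bonds have made, the share of its change in bond order that C6-C1 has made, the share of its change in bond order that O4-C7 has made and the synchronicity, all at the transition state.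

Where on the path do you find the saddle point? The transition state is central in both members.

And where does the step end? The reaction energy in electronic energy between the separate, relaxed molecules of the two sides at ωB97M-V/def2-TZVP//B3LYP-D3(BJ)/def2-SVP in the gas phase for the ethyl member, -19.2 kcal/mol, and that for the chloro member, -18.7 kcal/mol, are about the same.

What about the level of the geometries themselves? The barrier in electronic energy above the reactant at its lowest located minimum at B3LYP-D3(BJ)/def2-SVP in the gas phase for the chloro member, 33.2 kcal/mol, is higher than that for the ethyl member, 28.1 kcal/mol.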